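`c1cc([C:6]2(c3ccoc3)[N:3]=[N:1][CH2:4][S:8]2)co1`

Start with what sits on the ring. It is a five-membered ring of C6, N3, N1, C4 and S8. C6 carries two furan rings, each bonded through a ring carbon, and it also holds N3 and S8. C4, on the other side of the sulfur, is a plain methylene with two hydrogens, bonded to N1 and S8. N1 and N3 are joined by a double bond, and nothing else hangs on either nitrogen.

The step as drawn is `c1cc([C:6]2(c3ccoc3)[N:3]=[N:1][CH2:4][S:8]2)co1>>c1cc([C-:6](c2ccoc2)[S+:8]=[CH2:4])co1.[N:3]#[N:1]`.

As drawn, from left to right, this step is a loss of dinitrogen from a 2,5-dihydro-1,3,4-thiadiazole to a reactive thiocarbonyl ylide, which goes on to a thiirane in the Barton-Kellogg olefination.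

Read from the drawing, two ring bonds break, C4-N1 and N3-C6, and the two nitrogens leave as a small molecule of their own. C4-S8 rises to a double bond, and N1-N3 to a triple bond. C6 keeps both furan rings and takes the formal negative charge, while S8 takes the formal positive one. Nothing comes in from outside: one molecule goes in, two come out.

How high is the saddle point on the way to losing the nitrogen? How far does that number differ from one level of theory to the next? And what is the energy of the two products against the starting ring?

The saddle point and the minima on both sides were optimised at B3LYP-D3(BJ)/def2-SVP, and each other level is a single point on those geometries. The level is B3LYP-D3(BJ)/def2-SVP in the gas phase and the energies are given in electronic energy, unless something else is named; a barrier is counted from the reactant at its lowest located minimum.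

The shifts come before the barriers themselves, taking one functional and its two basis sets, then the next functional. Set against B3LYP-D3(BJ)/def2-SVP, M06-2X/6-311+G(d,p)//B3LYP-D3(BJ)/def2-SVP raises the barrier, counted from the reactant at its lowest located minimum, by 5.3 kcal/mol, both in electronic energy in the gas phase. Next in line, set against B3LYP-D3(BJ)/def2-SVP, M06-2X/6-31G(d)//B3LYP-D3(BJ)/def2-SVP raises the barrier, counted from the reactant at its lowest located minimum, by 6.9 kcal/mol, both in electronic energy in the gas phase. The remaining level takes its turn: set against B3LYP-D3(BJ)/def2-SVP, ωB97X-D/def2-SVP//B3LYP-D3(BJ)/def2-SVP raises the barrier, counted from the reactant at its lowest located minimum, by 9.3 kcal/mol, both in electronic energy in the gas phase.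

Now the barriers themselves, in that same order of levels, with the geometry's own level at the head. With the saddle point and the minima on both sides kept as optimised at B3LYP-D3(BJ)/def2-SVP, the barrier in electronic energy above the reactant at its lowest located minimum in the gas phase comes to 20.6 kcal/mol at B3LYP-D3(BJ)/def2-SVP, 25.9 kcal/mol at M06-2X/6-311+G(d,p), 27.5 kcal/mol at M06-2X/6-31G(d) and 29.9 kcal/mol at ωB97X-D/def2-SVP.

Then the far end of the path: the thiocarbonyl ylide `C=[S+][C-](c1ccoc1)c1ccoc1` and dinitrogen `N#N` as separate molecules, set against the ring compound `c1cc(C2(c3ccoc3)N=NCS2)co1`. The calculation arrives at a reaction energy of 2.9 kcal/mol in electronic energy between the separate, relaxed molecules of the two sides at B3LYP-D3(BJ)/def2-SVP in the gas phase. Next stands a reaction energy of 4.4 kcal/mol in electronic energy between the separate, relaxed molecules of the two sides at M06-2X/6-311+G(d,p)//B3LYP-D3(BJ)/def2-SVP in the gas phase. Then comes a reaction energy of 10.3 kcal/mol in electronic energy between the separate, relaxed molecules of the two sides at M06-2X/6-31G(d)//B3LYP-D3(BJ)/def2-SVP in the gas phase. The remaining entry is a reaction energy of 8.9 kcal/mol in electronic energy between the separate, relaxed molecules of the two sides at ωB97X-D/def2-SVP//B3LYP-D3(BJ)/def2-SVP in the gas phase. Outside that comparison, ωB97M-V/def2-TZVP, which benchmarks usually find more accurate, gives this step a reaction energy of +0.8 kcal/mol on the same geometries. ωB97M-V/def2-TZVP also gives this step a barrier of 26.3 kcal/mol, though it may overshoot there.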